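`C[C:1](O/[C:9](N)=[CH:2]/C)=[O:5]`

A methyl group sits on C1, an amino group on C9 and a methyl group on C2 in the step drawn as `C[C:1](O/[C:9](N)=[CH:2]/C)=[O:5]>>C[C:1]12O[C:9]1(N)[CH:2](C)[O:5]2`. What changes in this step is this: a carbon-carbon bond forms, a carbon-oxygen bond forms, a carbon-carbon double bond becomes a single bond and a carbon-oxygen double bond becomes a single bond; the class of this step holds steps that start from one molecule, taken from a public data set and computed anew, that share one pattern of such changes with it. In the steps of one class the same bonds change and the same ones share an atom; the members have at most 9 non-hydrogen atoms. The reactant is an acetate ester of an enol. C1 is the carbonyl carbon: it carries the carbonyl oxygen O5 and an ester oxygen, and that ester oxygen links C1 to C9. C9 is one end of a carbon-carbon double bond to C2; besides that double bond it bears the ester oxygen and the amino group, and it has no hydrogen. C2 bears one hydrogen alongside its methyl group. The carbonyl group and the alkene are joined through the ester oxygen alone. The new bonds pair the ends of these two double bonds: C1-C9 forms between the two carbons that flank the ester oxygen, and C2-O5 forms between the other alkene carbon and the carbonyl oxygen. In the same step C9-C2 drops to a single bond and C1-O5 drops to a single bond. The product `C[CH:2]1[O:5][C:1]2(C)O[C:9]12N` is a fused bicycle: a three-membered ring of C1, C9 and the ester oxygen shares the new C1-C9 bond with a four-membered ring of C1, C9, C2 and O5. C1 now bears two ring oxygens, and C2 is a saturated carbon bonded to O5. Barriers from the minimum at the reactant end of the path, in electronic energy, in the gas phase, on geometries optimised at B3LYP-D3(BJ)/def2-SVP. Between B3LYP/def2-SVP and B3LYP-D3(BJ)/def2-SVP this step's barrier moves by -1.0 kcal/mol: from 83.1 kcal/mol to 82.1 kcal/mol. Over 118 steps of the class, computed alike, that change has a median of -0.4 kcal/mol; its middle eight tenths run from -0.9 kcal/mol to +0.4 kcal/mol: this step lies under the lower end of that span. The class's median move is small, -0.4 kcal/mol, so it is the allowance that counts; the barrier at B3LYP-D3(BJ)/def2-SVP of a next step computed alike is estimated by its barrier at B3LYP/def2-SVP with the class's median added, give or take 0.8 kcal/mol: of the steps counted, eight of ten or more bear that out. Taken as it is, this step's barrier at B3LYP/def2-SVP misses the one at B3LYP-D3(BJ)/def2-SVP by 1.0 kcal/mol; once the median is added the distance is 0.6 kcal/mol (the sum: 82.7 kcal/mol): within the allowance; the allowance is the longer of the span's two sides from the median, so a step beyond the end nearer the median can still lie within the allowance. This step is one of the 118 steps counted.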